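`CC(C)(O[Si](C)(C)C)[CH:2]=[O+:4][BH3-:3]`

Let us start with what sits around the reacting atoms. C2 carries one hydrogen of its own and a double bond to O4, and its neighbour is a quaternary carbon with two methyl groups and a trimethylsilyloxy group. O4 bears a formal plus charge and holds B3, which bears a formal minus charge and three hydrogens, H3 among them. We write the step as `CC(C)(O[Si](C)(C)C)[CH:2]=[O+:4][BH3-:3]>>CC(C)(O[Si](C)(C)C)[CH2:2][O:4][BH2:3]`.

As drawn, from left to right, this step is a hydride shift from boron to carbon in the Lewis adduct of a borane and a carbonyl compound.

Across the arrow, H3-C2 forms, B3-H3 breaks and C2-O4 drops to a single bond.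

What would one say from the drawing alone? The forecaster reasoned that coordination at O4 made C2 strongly electrophilic, so that the hydride should leave boron easily. The forecaster reasoned that a hydride is small, and it expected the quaternary neighbour to add only a little to the barrier. The forecaster pictured the hydride already poised near C2. The forecaster argued that a weak boron-hydrogen bond and a carbonyl pi bond would give way to a strong carbon-hydrogen bond and a strong covalent boron-oxygen bond. The forecaster expected the charge separation to vanish as well, and it expected a strongly energy-releasing step.

So how high is the climb? We fix our bookkeeping on the board: barriers are counted from the reactant at its lowest located minimum; unless something else is named they are given in electronic energy, in the gas phase, at ωB97M-V/def2-TZVP//B3LYP-D3(BJ)/def2-SVP. The calculation places the saddle point at a barrier in electronic energy above the reactant at its lowest located minimum at ωB97M-V/def2-TZVP//B3LYP-D3(BJ)/def2-SVP in the gas phase that comes to 13.6 kcal/mol.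

The blind forecast of 12.0 kcal/mol for the barrier in electronic energy above the reactant at its lowest located minimum at ωB97M-V/def2-TZVP//B3LYP-D3(BJ)/def2-SVP in the gas phase came out 1.6 kcal/mol too low, which counts as a hit.

Now we keep this saddle point and walk through the kinds of energy. With zero-point energy included, we write down a barrier in electronic energy with zero-point energy above the reactant at its lowest located minimum at ωB97M-V/def2-TZVP//B3LYP-D3(BJ)/def2-SVP in the gas phase that comes to 12.8 kcal/mol. The enthalpy entry is a barrier in enthalpy above the reactant at its lowest located minimum at ωB97M-V/def2-TZVP//B3LYP-D3(BJ)/def2-SVP in the gas phase that comes to 12.4 kcal/mol. Free energy enters as a barrier in free energy (harmonic, 1 atm) above the reactant at its lowest located minimum at ωB97M-V/def2-TZVP//B3LYP-D3(BJ)/def2-SVP in the gas phase that comes to 13.5 kcal/mol. With the low modes treated after Grimme, we have a barrier in free energy (low modes after Grimme, 1 atm) above the reactant at its lowest located minimum at ωB97M-V/def2-TZVP//B3LYP-D3(BJ)/def2-SVP in the gas phase that comes to 13.3 kcal/mol.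

The standard state of a dissolved species is the reference concentration at which its free energy is quoted. Changing that reference in the harmonic treatment gives a barrier in free energy (harmonic, 1 M) above the reactant at its lowest located minimum at ωB97M-V/def2-TZVP//B3LYP-D3(BJ)/def2-SVP in the gas phase that comes to 13.5 kcal/mol. Applying it to the Grimme treatment gives a barrier in free energy (low modes after Grimme, 1 M) above the reactant at its lowest located minimum at ωB97M-V/def2-TZVP//B3LYP-D3(BJ)/def2-SVP in the gas phase that comes to 13.3 kcal/mol.

Next we hold the geometries still and change the method: on the geometries optimised at B3LYP-D3(BJ)/def2-SVP, the saddle point's and those of the minima on both sides, the barrier in electronic energy above the reactant at its lowest located minimum in the gas phase comes to 15.8 kcal/mol at B3LYP-D3(BJ)/def2-SVP, 15.0 kcal/mol at B3LYP-D3(BJ)/6-31G(d), 14.9 kcal/mol at PBE0-D3(BJ)/def2-SVP, 13.3 kcal/mol at PBE0-D3(BJ)/def2-TZVP and 13.6 kcal/mol at ωB97M-V/def2-TZVP. We take these entries one at a time against the level of the geometry.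

Set against B3LYP-D3(BJ)/def2-SVP, B3LYP-D3(BJ)/6-31G(d)//B3LYP-D3(BJ)/def2-SVP moves the barrier, counted from the reactant at its lowest located minimum, by 0.8 kcal/mol, which counts as about the same, both in electronic energy in the gas phase.

Next on the board, set against B3LYP-D3(BJ)/def2-SVP, PBE0-D3(BJ)/def2-SVP//B3LYP-D3(BJ)/def2-SVP moves the barrier, counted from the reactant at its lowest located minimum, by 0.9 kcal/mol, which counts as about the same, both in electronic energy in the gas phase. The third entry in this row is plain as well: set against B3LYP-D3(BJ)/def2-SVP, PBE0-D3(BJ)/def2-TZVP//B3LYP-D3(BJ)/def2-SVP lowers the barrier, counted from the reactant at its lowest located minimum, by 2.5 kcal/mol, both in electronic energy in the gas phase.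

Going from the gas phase to a conductor-like polarizable continuum model of toluene at B3LYP-D3(BJ)/def2-SVP, in electronic energy, raises the barrier, counted from the reactant at its lowest located minimum, by 1.7 kcal/mol.

With the other model, going from the gas phase to the SMD (solvation model based on density) continuum model of toluene at B3LYP-D3(BJ)/def2-SVP, in electronic energy, raises the barrier, counted from the reactant at its lowest located minimum, by 1.2 kcal/mol.

Turning to the second medium, going from the gas phase to a conductor-like polarizable continuum model of acetonitrile at B3LYP-D3(BJ)/def2-SVP, in electronic energy, raises the barrier, counted from the reactant at its lowest located minimum, by 3.3 kcal/mol.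

There, with the other model, going from the gas phase to the SMD (solvation model based on density) continuum model of acetonitrile at B3LYP-D3(BJ)/def2-SVP, in electronic energy, raises the barrier, counted from the reactant at its lowest located minimum, by 3.5 kcal/mol.

Where does the step lead? We write a reaction energy of -37.2 kcal/mol in electronic energy between the minima at the two ends of the path at B3LYP-D3(BJ)/def2-SVP in the gas phase. We add a reaction energy of -37.9 kcal/mol in electronic energy between the minima at the two ends of the path at ωB97M-V/def2-TZVP//B3LYP-D3(BJ)/def2-SVP in the gas phase. The step closes with a reaction energy of -39.7 kcal/mol in electronic energy between the separate, relaxed molecules of the two sides at ωB97M-V/def2-TZVP//B3LYP-D3(BJ)/def2-SVP in the gas phase.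

The blind forecast of -40.0 kcal/mol for the reaction energy in electronic energy between the separate, relaxed molecules of the two sides at ωB97M-V/def2-TZVP//B3LYP-D3(BJ)/def2-SVP in the gas phase came out 0.3 kcal/mol too low, which counts as a hit.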